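`CO/[CH:9]=[CH:7]\[CH:8]=[CH2:6].O=[N+]([O-])[CH:4]=[CH2:1]`

Six atoms, C9, C7, C8, C6, C4 and C1, make up the ring in which the bonds change in the reaction `CO/[CH:9]=[CH:7]\[CH:8]=[CH2:6].O=[N+]([O-])[CH:4]=[CH2:1]>>CO[C@H:9]1[CH:7]=[CH:8][CH2:6][C@H:4]([N+](=O)[O-])[CH2:1]1`. Two molecules contribute to that ring. The diene is an open chain of four carbons with a methoxy group on its terminal carbon C9: a double bond joins C9 and C7, a single bond joins C7 and C8, and a double bond joins C8 and the methylene end C6. The alkene, nitroethene, supplies the other two atoms: C4 bears the nitro group and is doubly bonded to the methylene carbon C1. The new bond C6-C4 forms between the methylene end of the diene and the nitro-bearing carbon. The new bond C9-C1 forms between the methoxy-bearing carbon and the methylene carbon of the alkene. C4-C1 drops to a single bond. C6-C8 drops to a single bond. C7-C9 drops to a single bond. C8-C7 rises to a double bond. The transition state taken here is the endo one, with the nitro group as the reference group. The product holds a new ring of six carbons, in which the carbons bearing the methoxy and nitro groups are both bonded to C1. A card (the numbers of one class's reactions, counted together) of this reaction's class rests on 31 reactions that we have computed ourselves; each is, as drawn, a Diels-Alder reaction; without exception they pair a 1-substituted open-chain diene with a monosubstituted alkene; for each the path counted is the one that puts the dienophile's carbonyl, cyano or nitro group on its double bond endo (under the diene, towards its two inner carbons) and places the carbon that bears it 1,3 to the diene's substituted carbon on the new ring. All energies here are electronic, at ωB97M-V/def2-TZVP//B3LYP-D3(BJ)/def2-SVP in the gas phase, and a barrier is measured from the separated molecules. From 14.6 kcal/mol to 22.4 kcal/mol run the middle eight tenths of the card's barriers; the median of all is 18.5 kcal/mol. Tried on its own members, each left out in turn, the median of the others misses the calculated barrier by 3.6 kcal/mol on the mean; 10% of these estimates lie within two kcal/mol. Left out in its turn, this reaction is given 17.6 kcal/mol. Calculated, this reaction's barrier is 18.8 kcal/mol. This barrier lies inside the span in which eight of ten of the card's barriers lie. By 1.2 kcal/mol the estimate is too low: a miss smaller than the card's mean error, 3.6 kcal/mol. The card tells the two forming bonds by their length: in each of its reactions the shorter one and the longer one; at the saddle point, the shorter forming bond (C9-C1 here) spans 2.06 Å to 2.15 Å over the card's middle eight tenths, is estimated at 2.11 Å and calculated at 2.16 Å; the longer forming bond (C6-C4 here) spans 2.33 Å to 2.52 Å over the card's middle eight tenths, is estimated at 2.42 Å and calculated at 2.31 Å.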